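At the reactant end of the path, a single molecule holds all the atoms of the step: `CC(C)[C:8](=[CH2:6])[CH2:4][B-:1](F)(F)[N+:2](C)=[CH2:9]>>CC(C)[C:8]([CH2:6][CH2:9][N:2](C)[B:1](F)F)=[CH2:4]`. The step drawn here, read from left to right, is a transfer of the allyl group from boron to the imine carbon within the adduct of an allylborane with an imine, over a ring of six, giving an aminoborane. Boron B1 carries a formal negative charge and is bonded to two fluorines, to the methylene carbon C4 and to the nitrogen N2. N2 carries a formal positive charge, one methyl group and a double bond to the methylene carbon C9. C4 is attached to C8, which bears an isopropyl group and a double bond to the methylene carbon C6. The six atoms C6, C8, C4, B1, N2 and C9 thus make up a chain whose two ends are C6 and C9, and these two atoms share no bond in the reactant as drawn. A comparison of the two sides of the drawing shows that C6-C9 forms and C4-B1 breaks. C8-C4 rises to a double bond, and C6-C8 drops to a single bond. N2-C9 also drops to a single bond. On the product side, neither B1 nor N2 carries a formal charge, and the isopropyl group still stands on C8.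

By bond order is meant the Wiberg bond order in the IAO basis. Unless something else is named, barriers are counted from the minimum at the reactant end of the path and given in electronic energy, in the gas phase, at B3LYP-D3(BJ)/def2-SVP. The atoms to look at are C6 and C9, and then C4 and B1: once 3% of the stretch of the path in which the bonds change lies behind, the electronic energy at B3LYP-D3(BJ)/def2-SVP in the gas phase has come to 1.0 kcal/mol above the minimum at the reactant end of the path; C6-C9 measures 2.64 Å (bond order 0.12), C4-B1 measures 1.67 Å (0.80).

Where does the transition state lie? The transition state lies at 37% of the stretch of the path in which the bonds change. The reacting atoms there form a ring of six in a chair shape. The climb to this saddle point comes out as a 3.7 kcal/mol barrier at B3LYP-D3(BJ)/def2-SVP in the gas phase, in electronic energy, above the minimum at the reactant end of the path, set beside a 6.6 kcal/mol barrier at ωB97M-V/def2-TZVP//B3LYP-D3(BJ)/def2-SVP in the gas phase, in electronic energy, above the minimum at the reactant end of the path. How far have the two bonds moved at that saddle point? At the transition state the two forming and breaking bonds stand, on average, at 33% of their change in bond order; under 40% counts as early and over 60% as late, so it is early; the per cent of the stretch measures something else, the place on the way. Which of the two has come further there? C6-C9 is further along than C4-B1 at the transition state.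

The bonds to read again are C6-C9 and C4-B1: once 49% of the stretch of the path in which the bonds change lies behind, the electronic energy at B3LYP-D3(BJ)/def2-SVP in the gas phase has come to 1.8 kcal/mol above the minimum at the reactant end of the path; C6-C9 measures 1.91 Å (bond order 0.64), C4-B1 measures 1.85 Å (0.52). At 49% of that stretch the path is not yet at its end: the energy there lies 25.1 kcal/mol above the minimum at the product end of the path. The step has a -23.3 kcal/mol reaction energy at B3LYP-D3(BJ)/def2-SVP in the gas phase, in electronic energy, between the minima at the two ends of the path.

Do C6-C9 and C4-B1 change together or one after the other? Along the path C6-C9 changes before C4-B1. C6-C9 is half changed at 42% of the stretch of the path in which the bonds change, and C4-B1 is half changed at 58% of that stretch. The path has a single stage.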